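What happens to the atoms in this step, and what barrier goes with it?

Start with what sits at the reacting atoms in `c1ccc([S@:1]([S:9][CH3:2])=[O:5])nc1>>[CH2:2]=[S:9].c1ccc([S:1][OH:5])nc1`: S1 bears a pyridine ring through the ring carbon next to the ring nitrogen, a double bond to O5 and a single bond to S9, and S9 bears the methyl carbon C2, with H2 among its three hydrogens. The step drawn here, read from left to right, is a syn elimination of a thiosulfinate over five centres, giving a thiocarbonyl compound and a sulfenic acid.

Now take the bonds one by one. H2 passes from C2 to O5: H2-O5 forms and H2-C2 breaks. S9-S1 breaks as well. C2-S9 rises to a double bond, and S1-O5 drops to a single bond. The products are thioformaldehyde, `[CH2:2]=[S:9]`, in which C2 and S9 are joined by a double bond, and the sulfenic acid `[OH:5][S:1]c1ccccn1`, in which S1 bears the pyridine ring and O5, and O5 bears the former H2. S1 is drawn as a stereocentre in the reactant, with four different partners counting its lone pair; in the sulfenic acid it has two partners. At the saddle point, H2, C2, S9, S1 and O5 form a ring of five atoms.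

As its zero a barrier has the reactant at its lowest located minimum; all barriers rest on electronic energies from B3LYP-D3(BJ)/def2-SVP; the geometries are those optimised in the gas phase, and a solvent model enters by single-point energies on them. The barrier of this step is 18.1 kcal/mol in a conductor-like polarizable continuum model of acetonitrile, 17.6 kcal/mol in the SMD (solvation model based on density) continuum model of acetonitrile; the shift with the change of model is -0.5 kcal/mol. With 89 steps of this class counted, the shifts centre on a median of -0.5 kcal/mol, with eight of ten inside -0.7 kcal/mol to -0.3 kcal/mol; this step is one of the counted; it lies within that span. If a further step of this class is in question, to get the barrier in the SMD model of acetonitrile, take 0.5 kcal/mol off the one in the conductor-like model of acetonitrile; the margin on that is 0.2 kcal/mol (so far does the span reach from its median); the margin speaks of the shift alone and leaves open whether either model is right. Put to this step, the rule gives 18.1 kcal/mol less 0.5 kcal/mol, or 17.6 kcal/mol: to the tenth the barrier computed in the SMD model of acetonitrile; had nothing been taken off, 0.5 kcal/mol would lie between the two. Oxidised sulfur needs a larger basis than def2-SVP. On the same geometries the more reliable ωB97M-V/def2-TZVP puts this step's gas-phase barrier 11.4 kcal/mol higher than B3LYP-D3(BJ)/def2-SVP does.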